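What happens to the bonds of this five-membered ring when it rearranges, and what barrier belongs to the step?

Begin with the groups, as the drawing has them: `N[c:1]1[cH:6][n:9][cH:4][n:5]1N>>N/[C:1]([CH:6]1[N:9]=[CH:4]1)=[N:5]\N`. The reactant is an imidazole ring with two amino groups on neighbouring ring atoms, one on the carbon C1 and one on the nitrogen N5. Going round the ring, the atoms run C1, C6, N9, C4, N5 and back to C1. C6 and C4 each carry one hydrogen, and N9 carries no group at all. The steps of its class are taken from two public data sets and computed anew: those in which the same pattern of bonds between the same elements forms, breaks and changes in order.

Now take the ring apart slowly, and look at C4 and C6 to start with. These two carbons are both bonded to N9, so they stand one atom apart, and a bond between them can be drawn straight across the ring. That is the bond that is made here: C4-C6 forms. On the other side of C4, N5-C4 breaks, and the five-membered ring is open. Four further bonds change in the same step. C1-C6 drops to a single bond. C6-N9 drops to a single bond. N5-C1 rises to a double bond. C4-N9 rises to a double bond.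

The product holds a new three-membered ring, an azirine of two carbons and one nitrogen. C4 still bears its hydrogen and now has a double bond to N9. C6 still bears its hydrogen and now carries the open chain through C1. In that chain, C1 bears its amino group and N5 bears the other one, with a double bond between these two atoms.

Counted from the minimum at the reactant end of the path: electronic energies, gas phase, geometries from B3LYP-D3(BJ)/def2-SVP throughout. At B3LYP/def2-SVP this step's barrier is 96.1 kcal/mol, at B3LYP-D3(BJ)/def2-SVP 96.5 kcal/mol: a move by +0.4 kcal/mol. Eight of ten of the 52 steps of its class computed alike show a move between -0.2 kcal/mol and +0.5 kcal/mol, with a median of +0.2 kcal/mol: this step lies inside that span. A small median move, +0.2 kcal/mol: what counts on a next step of this class computed alike is the allowance, 0.4 kcal/mol around the barrier at B3LYP/def2-SVP with the median added: it held in eight of ten or more of these steps. This step's own sum, 96.3 kcal/mol, misses its barrier at B3LYP-D3(BJ)/def2-SVP by 0.2 kcal/mol: within the allowance; with nothing added the two barriers lie 0.4 kcal/mol apart; this step is itself among the 52 steps counted.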